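`FC(F)[C:5]#[N+:1][S-:4].C[C:7](C)=[CH:9]c1ccoc1>>C[C:7]1(C)[S:4][N:1]=[C:5](C(F)F)[C@H:9]1c1ccoc1`

`[CH:5]#[N+:1][S-:4].C[C:7](C)=[CH:9]c1ccoc1>>C[C:7]1(C)[S:4][N:1]=[CH:5][C@@H:9]1c1ccoc1`

Taken from left to right as drawn, the one reaction is a 1,3-dipolar cycloaddition of a nitrile sulfide to an alkene and so is the other.

The alkene is the same in both reactions: C7 carries two methyl groups, C9 carries one hydrogen and a furan ring, and a double bond joins C9 and C7. Its partner on the left-hand side is a nitrile sulfide, a short chain of three atoms, C5, N1 and S4, with a triple bond between C5 and N1, a positive charge on N1 and a negative charge on S4. The right-hand side of each reaction is a single molecule. It has a five-membered ring of three carbons, one nitrogen and one sulfur.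

Two new bonds close that ring: C5-C9 forms and S4-C7 forms. C9-C7 drops to a single bond, and C5-N1, triple on the left, is a double bond on the right. The formal charges on N1 and S4 are gone. No pair of atoms bonded on the left is apart on the right.

The one change between the members is the group on C5. In the difluoromethyl member it is a carbon bearing two fluorines and a hydrogen; in the hydrogen member it is a bare hydrogen. On each side the group stands directly on C5, an atom whose bonds change: on the left C5 is the end of the chain, and on the right it is the ring carbon double-bonded to N1 and singly bonded to C9.

Which member has the lower, that is the more negative, reaction energy is said only for differences above 1.0 kcal/mol; only the medium changes; the reaction energies stay electronic and at B3LYP-D3(BJ)/def2-SVP; in the solvent model no structure is relaxed again: reactants and products stand as optimised in the gas phase; either member's reaction energy is a difference between the separate, relaxed molecules of the two sides: right-hand side less left-hand side.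

In the gas phase, -50.7 kcal/mol is computed as the reaction energy of the difluoromethyl member, -43.3 kcal/mol as that of the hydrogen member: a difference of 7.4 kcal/mol, and the difluoromethyl member lies lower.

In a conductor-like polarizable continuum model of acetonitrile the difluoromethyl member shows a reaction energy of -49.5 kcal/mol, the hydrogen member one of -40.9 kcal/mol: a difference of 8.6 kcal/mol, and the difluoromethyl member lies lower.

Subtracting the difluoromethyl member's reaction energy from the hydrogen member's gives the energy of a formal exchange: the hydrogen member's reaction forwards, the difluoromethyl member's backwards.

From the gas phase to the conductor-like model of acetonitrile, +1.2 kcal/mol is the shift of the difluoromethyl member's reaction energy and +2.4 kcal/mol that of the hydrogen member's; the difference was +7.4 kcal/mol and becomes +8.6 kcal/mol: a change of 1.2 kcal/mol.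

In this class, where 1,131 pairs of 621 reactions are counted, signs aside, the median is 2.7 kcal/mol for a reaction energy's shift and 0.8 kcal/mol for a difference's change, and 1.6 kcal/mol bounds the change in eight pairs out of ten; a lower member is named in the gas phase in 879 pairs; in the conductor-like model of acetonitrile that member stays lower in 811, gives way in 2, and the call is too close in 66; this pair was itself counted.

Given a further pair from this class, the difference in the gas phase serves as the estimate in the conductor-like model of acetonitrile, to within 1.6 kcal/mol eight times out of ten; the ranking is kept in 811 of 879 ranked pairs; for a single reaction energy the median shift is 2.7 kcal/mol, two times the difference's 0.8 kcal/mol or more; what is measured is the change of medium, not the error of the continuum model.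

For this pair the rule is off by 1.2 kcal/mol, a miss within the 1.6 kcal/mol that covers eight pairs in ten; the ranking is the same both times: the difluoromethyl member lies lower in the gas phase and in the conductor-like model of acetonitrile.

How often such an estimate holds was counted on some computed cases of the class; for further cases it may hold less often.

The gas-phase reaction energies are better taken from ωB97M-V/def2-TZVP, which on the same geometries gives -59.7 kcal/mol for the difluoromethyl member and -51.5 kcal/mol for the hydrogen member.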